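`C=[C:8](C)[NH:5]/[C:2](N)=[N:4]/C`

Three nitrogen atoms sit on C2 of the guanidine `C=[C:8](C)[NH:5]/[C:2](N)=[N:4]/C`: an unsubstituted amino group, N5, which bears one hydrogen and the isopropenyl group through C8, and N4, which bears a methyl group and is drawn with a double bond to C2. The step leads to `[H]/[N:5]=[C:2](\N)[N:4](C)[C:8](=C)C`. A carbon-nitrogen bond forms, a carbon-nitrogen bond breaks, a carbon-nitrogen single bond becomes a double bond and a carbon-nitrogen double bond becomes a single bond: this step and the other members of its class, steps that start from one molecule, taken from a public data set and computed anew, share this pattern of bonds. For the class it counts which bonds change and which of them share an atom, nothing else in the molecule; no member has more than 9 non-hydrogen atoms. Of the four reacting atoms, C2 is the central carbon of the guanidine, and N4 and N5 are two of its nitrogen neighbours. C8 is the inner alkene carbon of the isopropenyl group: it carries a methyl group and a double bond to a methylene end, and it is the atom that changes its nitrogen partner. The bond C8-N5 breaks and the new bond N4-C8 forms. Within the guanidine core, C2-N5 rises to a double bond and N4-C2 drops to a single bond. At the saddle point the reacting atoms C2, N4, C8 and N5 form a ring of four atoms. In the product, N4 bears the methyl group and the isopropenyl group on single bonds, and N5 bears its hydrogen and a double bond to C2.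
B3LYP-D3(BJ)/def2-SVP for energies, geometries and harmonic frequencies alike, an ideal gas at 298.15 K and 1 atm; in this class one molecule passes through the saddle point, and barriers count from the minimum at the reactant end of the path. Three terms lead from the electronic barrier to the free energy of activation: zero-point energy, thermal enthalpy, and minus the temperature times the entropy, each as a change. This step's barrier is 58.0 kcal/mol in electronic energy and 54.8 kcal/mol in free energy: a correction of -3.2 kcal/mol. One molecule keeps its translation and nearly all its rotation: the entropy term alone comes to -0.4 kcal/mol. -1.8 kcal/mol is the median correction over 76 of the class's steps, and -3.2 kcal/mol to -0.7 kcal/mol holds four in five of them; the step told here lies at the lower end of that range. To estimate a further step of this class, take 1.8 kcal/mol off its electronic barrier and expect to be within 1.4 kcal/mol, as for at least four in five counted steps. For this step the median correction gives 56.2 kcal/mol, the computed barrier 54.8 kcal/mol: a gap of 1.4 kcal/mol, inside the margin.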